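`CO[c:4]1[cH:1][cH:3]oc(=O)[cH:5]1.C[C:2]#[C:7]C(F)(F)F`

One position varies here: the group on C7. Four groups go on it: trifluoromethyl, methoxy, bromo and methylthio. I fix everything else in my mind and read one member in full. The trifluoromethyl member is drawn as `CO[c:4]1[cH:1][cH:3]oc(=O)[cH:5]1.C[C:2]#[C:7]C(F)(F)F>>CO[C:4]1=[CH:1][C@H:3]2OC(=O)[C@@H:5]1[C:7](C(F)(F)F)=[C:2]2C`.

Two molecules meet. One of them is `CO[c:4]1[cH:1][cH:3]oc(=O)[cH:5]1`, shared by all four members. I read a six-membered ring with five carbons and one oxygen. The ring oxygen is bonded to C3 on one side and to the carbonyl carbon on the other. The carbonyl carbon is bonded to C5. C5 is bonded to C4, and C4 carries a methoxy group of its own, present in every member. C1 links C4 to C3. That closes the ring.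

The second molecule here is the alkyne `C[C:2]#[C:7]C(F)(F)F`. A triple bond joins C2 and C7. C2 carries a methyl group. C7 carries the group that varies.

What has to happen? Two bonds form. C5-C7 forms. C3-C2 forms. C5 and C3 face each other across the ring, so the alkyne bridges them. The drawn product is `CO[C:4]1=[CH:1][C@H:3]2OC(=O)[C@@H:5]1[C:7](C(F)(F)F)=[C:2]2C`. I count three bridges of two atoms each between C5 and C3: C4 and C1, then the ring oxygen and the carbonyl carbon, then C7 and C2. The drawing also tells me what happens to the old bonds. C4-C1 rises to a double bond. C1-C3 drops to a single bond. C5-C4 drops to a single bond. C7-C2 drops to a double bond.

Now the differences. The other three alkynes are `C[C:2]#[C:7]OC`, `C[C:2]#[C:7]Br` and `C[C:2]#[C:7]SC`. The varied group sits directly on a reacting atom. C7 is the carbon that takes the new bond to C5. The methyl group on C2 stays in every member. I sort the members by the atom attached to C7. The methoxy member has an oxygen there and the methylthio member has a sulfur. Each of those atoms bears a methyl group, so these two belong together as drawn. The bromo member has a single atom on C7, with nothing beyond it. The trifluoromethyl member has a carbon there, bearing three fluorines.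

My questions are plain. How high is each barrier? Which other quantity changes from member to member along with it? I take the energies now. What follows is electronic energy at ωB97M-V/def2-TZVP on geometries from B3LYP-D3(BJ)/def2-SVP in the gas phase wherever nothing else is named, with each barrier counted from the separated molecules.

I begin with one pair. In the calculation, the barrier in electronic energy above the separated molecules at ωB97M-V/def2-TZVP//B3LYP-D3(BJ)/def2-SVP in the gas phase for the trifluoromethyl member, 25.5 kcal/mol, is lower than that for the methoxy member, 27.0 kcal/mol. I set the other pair beside it. Computed in the same way, the barrier in electronic energy above the separated molecules at ωB97M-V/def2-TZVP//B3LYP-D3(BJ)/def2-SVP in the gas phase for the bromo member, 28.7 kcal/mol, and that for the methylthio member, 28.0 kcal/mol, are about the same. For all four at once, the calculation finds a range of 3.2 kcal/mol between the lowest and the highest value of the barrier in electronic energy above the separated molecules at ωB97M-V/def2-TZVP//B3LYP-D3(BJ)/def2-SVP in the gas phase in the series.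

I test one quantity at a time. The reaction energy comes up for the whole step. Computed for each member, in rising order of the reaction energy in electronic energy between the separate, relaxed molecules of the two sides at ωB97M-V/def2-TZVP//B3LYP-D3(BJ)/def2-SVP in the gas phase: the methoxy member, -42.5 kcal/mol; the bromo member, -41.2 kcal/mol; the trifluoromethyl member, -39.1 kcal/mol; the methylthio member, -36.5 kcal/mol. Does the reaction energy go along with the barrier here?

Among the four members, in two of the four pairs that differ in both, the lower barrier in electronic energy above the separated molecules at ωB97M-V/def2-TZVP//B3LYP-D3(BJ)/def2-SVP in the gas phase goes with the lower reaction energy between the separate, relaxed molecules of the two sides, in the other two with the higher: the two do not go one way together.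

Now I turn to the geometry at the transition state. I look at C5-C7, the new bond that reaches the carbon with the varied group. The optimised structures have C5-C7 at 2.19 Å at the transition state of the trifluoromethyl member and C5-C7 at 2.22 Å at the transition state of the bromo member. Beside them stand C5-C7 at 2.36 Å at the transition state of the methylthio member and C5-C7 at 2.41 Å at the transition state of the methoxy member. Does the C5-C7 distance go along with the barrier here?

Among the four members, in two of the three pairs that differ in both, the lower barrier in electronic energy above the separated molecules at ωB97M-V/def2-TZVP//B3LYP-D3(BJ)/def2-SVP in the gas phase goes with the shorter C5-C7 distance at the transition state, in the other one with the longer: the two do not go one way together; in one further pair the barrier differs though that distance does not.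

I leave distances now and take bond orders. The bond orders are of Wiberg's kind, in the IAO basis, at B3LYP-D3(BJ)/def2-SVP. How far has C5-C7 come in each member? C5-C7 has covered 35% of the way to its product bond order at the transition state of the trifluoromethyl member, and C5-C7 has covered 33% of the way to its product bond order at the transition state of the bromo member. C5-C7 has covered 28% of the way to its product bond order at the transition state of the methylthio member, and C5-C7 has covered 25% of the way to its product bond order at the transition state of the methoxy member. And the other new bond? For C3-C2, the calculation finds, in rising order of the share of its change in bond order that C3-C2 has made at the transition state: the bromo member, 32%, and the trifluoromethyl member, 32%, about the same; the methylthio member, 42%, and the methoxy member, 43%, about the same. Does the progress of C3-C2 go along with the barrier here?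

Among the four members, in two of the three pairs that differ in both, the lower barrier in electronic energy above the separated molecules at ωB97M-V/def2-TZVP//B3LYP-D3(BJ)/def2-SVP in the gas phase goes with the smaller share of its change in bond order that C3-C2 has made at the transition state, in the other one with the larger: the two do not go one way together; in one further pair the barrier differs though that share does not.

Next I ask how evenly the two new bonds develop in each member. Computed member by member, in rising order of the synchronicity at the transition state: the methoxy member, 0.74; the methylthio member, 0.80; the trifluoromethyl member, 0.96, and the bromo member, 0.97, about the same. I read the particular cases one at a time. C5-C7 and C3-C2 are about equally far along at the transition state of the trifluoromethyl member. C5-C7 and C3-C2 are about equally far along at the transition state of the bromo member. The methoxy member comes next: at the transition state of the methoxy member, C3-C2 is further along than C5-C7. One question remains: where on the path does the saddle point stand? The transition state is early in all four members.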